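The azide `Clc1ccc([N:6]=[N+:8]=[N-:4])cc1` carries on N6 a phenyl ring with a chlorine para to N6. N8, the central nitrogen, bears the formal positive charge, and N4, at the open end of the chain, bears the formal negative charge and no group. The alkyne `C[C:9]#[C:3]c1ccco1` has a furan ring on C3, bonded through the ring carbon next to the oxygen, and a methyl group on C9. Between C3 and C9 stands the triple bond. Both ends of the triple bond carry a group, whereas only N6 of the two azide ends does. Neither the chlorine nor the furan oxygen stands on a reacting atom: the chlorine is on the phenyl ring and the oxygen in the furan ring.

The reaction as drawn is `Clc1ccc([N:6]=[N+:8]=[N-:4])cc1.C[C:9]#[C:3]c1ccco1>>C[c:9]1[n:4][n:8][n:6](-c2ccc(Cl)cc2)[c:3]1-c1ccco1`. The new ring in the product has five members, three nitrogens and two carbons. Two new bonds form, N6-C3 and N4-C9. The pairing drawn joins the carbon with the furan ring to the nitrogen with the aryl ring, and the carbon with the methyl group to the terminal nitrogen. The ring reads N6, N8, N4, C9, C3 and back to N6. The furan ring and the phenyl ring end up on neighbouring ring atoms, C3 and N6, and the methyl group on C9 next to N4. C3-C9 and N8-N4 stay as bonds of the ring.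

The step drawn here, read from left to right, is a 1,3-dipolar cycloaddition of an azide to an alkyne.

Unless something else is named, an energy here is an electronic energy at B3LYP-D3(BJ)/def2-SVP in the gas phase and a barrier is counted from the complex of the two partners. Bond orders are Wiberg bond orders in the IAO basis and charges are IAO charges. The pairs of atoms to look at are N6 with C3 and N4 with C9. 3% into the stretch of the path in which the bonds change, the electronic energy at B3LYP-D3(BJ)/def2-SVP in the gas phase stands at 17.5 kcal/mol above the complex of the two partners; N6-C3 is 2.52 Å long (bond order 0.06), N4-C9 is 2.42 Å long (0.09).

Where does the transition state lie? 26% of the stretch of the path in which the bonds change lies before the transition state. How far have the bond changes come at that point? Judged by how far the bond changes have come at the transition state, 22% on average (under 40% early, over 60% late), the transition state is early; the per cent of the stretch says where it lies on the way, which is another measure. How high does it stand? The calculation gives a 23.2 kcal/mol barrier at B3LYP-D3(BJ)/def2-SVP in the gas phase, in electronic energy, above the complex of the two partners. Beside it stands a 26.7 kcal/mol barrier at ωB97M-V/def2-TZVP//B3LYP-D3(BJ)/def2-SVP in the gas phase, in electronic energy, above the complex of the two partners. The path runs in one stage.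

The bonds to look at again are N6-C3 and N4-C9. 99% into the stretch of the path in which the bonds change, the electronic energy at B3LYP-D3(BJ)/def2-SVP in the gas phase stands at 38.2 kcal/mol below the complex of the two partners; N6-C3 is 1.47 Å long (bond order 1.12), N4-C9 is 1.37 Å long (1.28). At 99% of that stretch the path is not yet at its end: the energy there lies 20.4 kcal/mol above the minimum at the product end of the path. The step as drawn comes with a reaction energy of -58.6 kcal/mol at B3LYP-D3(BJ)/def2-SVP in the gas phase, in electronic energy, between the minima at the two ends of the path.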